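Start with what each reacting atom carries, reaction as drawn: `Clc1ccc([C:8]#[N+:7][S-:4])cc1.CO[C:2]#[CH:1]>>CO[c:2]1[s:4][n:7][c:8](-c2ccc(Cl)cc2)[cH:1]1`. The left partner is a nitrile sulfide, a chain of three atoms: C8, N7 and S4. C8 and N7 share a triple bond, N7 has a formal plus and S4 a formal minus. C8 carries the aryl ring, and that ring has a chlorine para to the attachment point. S4 is the other end of the chain and carries no further group. The right partner is methoxyacetylene, with a triple bond between C1 and C2. C2 carries the oxygen of the methoxy group, and C1 carries one hydrogen.

Which end of the chain meets which alkyne carbon? The product answers that as drawn: S4 ends up on the methoxy-bearing C2, and C8 ends up on the hydrogen-bearing C1. So two new bonds form, C8-C1 and S4-C2, and they tie both ends of the chain to the alkyne carbons.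

The product is a five-membered ring, an isothiazole, with one sulfur, one nitrogen and three carbons. Reading round it from the methoxy carbon gives C2, S4, N7, C8, C1 and back to C2. The sulfur-nitrogen link is there on both sides of the arrow. C8-N7 and C1-C2 go from triple bonds to ring bonds. The product is drawn with no formal charges. The methoxy group stays on C2, the aryl ring stays on C8, and C1 keeps its hydrogen, standing between C8 and C2 in the ring. The chlorine stays on the aryl ring throughout.

How high is the saddle point on the way to that ring? No structure was relaxed in a solvent: each number there rests on single points at the gas-phase geometries and is set against the gas phase; energies are electronic, at B3LYP-D3(BJ)/def2-SVP, the barrier counted from the complex of the two partners; 0.5 kcal/mol or less counts as about the same. For this step the calculation finds a barrier of 15.9 kcal/mol in the gas phase. With the conductor-like model, acetonitrile leaves the barrier unchanged to the tenth of a kcal/mol; toluene raises it by 0.1 kcal/mol: both count as about the same as in the gas phase. With SMD, acetonitrile lowers the barrier by 0.3 kcal/mol; toluene lowers it by 0.1 kcal/mol: both count as about the same as in the gas phase. The conductor-like model and SMD lie within 0.5 kcal/mol of each other in the barrier, for each solvent. The charges are IAO charges. The labelled atoms are S4 and N7 of the chain, C8 with its aryl ring, C2 with its methoxy group and C1 with its hydrogen; at them C8-C1 and S4-C2 form, and C8-N7 and C1-C2 go from triple bonds to ring bonds. At the transition state the labelled atoms bear about as much charge, signs aside, as at the reactant end of the path. Of every 100 steps computed alike whose labelled atoms bear about as much charge, signs aside, at the transition state, acetonitrile in the conductor-like model lowers the barrier in 48, leaves it about the same in 35 and raises it in 17: this step is one of the 35 with about the same barrier; in SMD acetonitrile leaves this step's barrier about the same.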